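`CC(=O)c1ccc([C:4]2=[CH:5][CH2:7]O[CH2:8]2)cc1`

Which bonds have to be made and broken here, and where do you find H7-H8, H7-C7 and C8-H8 in the drawing? Look at the reaction: `CC(=O)c1ccc([C:4]2=[CH:5][CH2:7]O[CH2:8]2)cc1>>CC(=O)c1ccc(-[c:4]2[cH:5][cH:7]o[cH:8]2)cc1.[H][H]`. As drawn, from left to right, this step is a loss of dihydrogen from a five-membered ring (a 1,4-elimination across the ring).

Start with the molecule on the left. What is it? It holds a five-membered ring of four carbons and one oxygen: C4, C5, C7, the ring oxygen and C8, with a bond from C8 to C4 closing the circle. The ring holds one double bond, C5-C4. C4 carries the ring's only substituent, a benzene ring, and that benzene ring carries an acetyl group para to C4. C5 bears one hydrogen. C7 and C8 are methylene carbons, each bound to the ring oxygen, and each bears two hydrogens. Of each pair, one hydrogen is named here after its carbon: H7 on C7, H8 on C8. The other hydrogen on C7 and the other hydrogen on C8 stay in place.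

Where do the two named hydrogens end up? They end up in one small molecule, the dihydrogen on the right. H7-H8 forms. H7-C7 breaks, and C8-H8 breaks. The acetyl group, the benzene ring and the two bonds of the ring oxygen stay as drawn.

What becomes of the carbons of the five-membered ring? Draw the large product in its Kekulé form. C7-C5 rises to a double bond. C4-C8 rises to a double bond. C5-C4 drops to a single bond. The new ring is a furan: C5, C7 and C8 each bear one hydrogen, and C4 bears the benzene ring.

Counted from the reactant at its lowest located minimum; in this class one molecule passes through the saddle point; all at B3LYP-D3(BJ)/def2-SVP in the gas phase, the geometries and harmonic frequencies too. Vibrations keep half a quantum each even at absolute zero: the zero-point energy; its change on the way to the saddle point goes into the barrier. 51.3 kcal/mol in electronic energy, 46.8 kcal/mol with zero-point energy: a correction of -4.5 kcal/mol. 159 reactions of the class are counted: their median correction is -4.6 kcal/mol, and four of five run from -5.1 kcal/mol to -4.5 kcal/mol. Among these reactions a correction of -4.6 kcal/mol brought the electronic barrier to the one with zero-point energy, within a margin of 0.5 kcal/mol, in at least four cases in five. Here: 46.7 kcal/mol with the median correction, 46.8 kcal/mol by the calculation: 0.1 kcal/mol apart, inside the margin.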